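Exam question: in the step `COC(=O)C[N+:3](=[CH2:1])[O-:8].c1ccc([C:5]#[CH:4])nc1>>COC(=O)C[N:3]1[CH2:1][CH:4]=[C:5](c2ccccn2)[O:8]1`, which bonds change, what does the transition state look like, and how high is the barrier?

Two bonds have to form, C1-C4 and O8-C5. No drawn bond breaks outright: C1-N3 drops to a single bond, and C4-C5 goes from a triple to a double bond. As drawn, from left to right, this step is a 1,3-dipolar cycloaddition of a nitrone to an alkyne. Partner A is `[CH2:1]=[N+:3]([O-:8])CC(=O)OC`, which bears C1, N3 and O8, and partner B is `[CH:4]#[C:5]c1ccccn1`, which bears C4 and C5.

Next come the groups on the reacting atoms. C1 is a methylene end that carries two hydrogens. N3 carries a methylene group linked to the methyl ester group. C5 carries the pyridine ring, through the ring carbon next to the ring nitrogen, and C4 carries one hydrogen. The new ring in the product has five atoms: N3, C1, C4, C5 and O8.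

Is there an intermediate between the two bond formations, and in what sequence do the bonds change? The path has a single stage. As for the sequence, along the path C1-C4 changes before O8-C5.

How long are the forming bonds at the saddle point? The optimised structure has C1-C4 at 2.15 Å and O8-C5 at 2.27 Å at the transition state. The end of the path has C1-C4 measuring 1.51 Å at the product end of the path and O8-C5 measuring 1.38 Å.

How far has each bond come? The charges are IAO charges and the bond orders are of Wiberg's kind, in the IAO basis, at B3LYP-D3(BJ)/def2-SVP. The bond order of C1-C4 at the transition state, 0.36, is larger than that of O8-C5, 0.24. C1-C4 has covered 35% of the way to its product bond order at the transition state, and O8-C5 has covered 23% of the way to its product bond order. The two forming bonds have made 29% of their change in bond order on average. For the bonds within the partners, the transition state has a bond order of 1.38 for C1-N3, a bond order of 2.48 for C4-C5 and a bond order of 1.26 for N3-O8.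

Where does this point lie between reactant and product? This is an early transition state.

Which partner gives electrons to the other? Partner A has given up 0.03 e of charge at the transition state, and partner B has taken up 0.03 e of charge at the transition state.

What does it cost to bend each partner into its shape at the saddle point? Unless something else is named, an energy here is an electronic energy at ωB97M-V/def2-TZVP on geometries from B3LYP-D3(BJ)/def2-SVP in the gas phase and a barrier is counted from the complex of the two partners. The electronic distortion energy of partner A at B3LYP-D3(BJ)/def2-SVP in the gas phase, 13.0 kcal/mol, is larger than that of partner B, 8.6 kcal/mol. Against this cost stands an electronic interaction energy of -20.3 kcal/mol between the two distorted partners at the transition state at B3LYP-D3(BJ)/def2-SVP in the gas phase.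

How high is the barrier, and where does the step end? The calculation gives a barrier of 15.1 kcal/mol at ωB97M-V/def2-TZVP//B3LYP-D3(BJ)/def2-SVP in the gas phase, in electronic energy, above the complex of the two partners. The computed profile closes with a -51.7 kcal/mol reaction energy at ωB97M-V/def2-TZVP//B3LYP-D3(BJ)/def2-SVP in the gas phase, in electronic energy, between the minima at the two ends of the path.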